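What does this step look like, and how far does its barrier depend on the way it is calculated?

In `[CH3:4][OH:1].C[C:3](CCC#N)=[O:2]>>[CH2:4]=[O:1].C[C@H:3](CCC#N)[OH:2]` the bonds to be made are H4-C3 and H1-O2, and the bonds to be broken are H4-C4 and O1-H1. The step drawn here, read from left to right, is an uncatalysed transfer of two hydrogens from an alcohol to a carbonyl group.

Start with the alcohol, `[CH3:4][OH:1]`. It has a single carbon, C4, which bears three hydrogens and O1, and O1 bears one hydrogen. Of the three hydrogens on C4, H4 is the one that leaves; the other two stay on C4 from start to end. H1 is the hydrogen on O1.

The carbonyl partner is `C[C:3](CCC#N)=[O:2]`, a ketone. Its carbonyl carbon C3 is double-bonded to O2, and neither atom bears a hydrogen. C3 has two carbon neighbours: a methyl group, and a chain of two methylene groups that ends in a cyano group. No bond of the methyl group, the chain or the cyano group changes in this step.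

Now trace the two hydrogens. H4 passes from carbon to carbon: H4-C4 breaks and H4-C3 forms. H1 passes from oxygen to oxygen: O1-H1 breaks and H1-O2 forms. Hydrogens alone pass between the two molecules, and no carbon or oxygen changes partner. C4 and O1 give up one hydrogen each, and C4-O1 rises to a double bond. C3 and O2 take up one hydrogen each, and C3-O2 drops to a single bond.

One product is formaldehyde, `[CH2:4]=[O:1]`. What is new in the other, `C[C@@H:3]([OH:2])CCC#N`, is a secondary alcohol: C3 now bears the former H4 beside O2, the methyl group and the chain, four different groups, and O2 now bears the former H1. The drawing gives C3 one definite configuration.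

Electronic energies in the gas phase, barriers from the separated molecules; both levels on geometries from B3LYP-D3(BJ)/def2-SVP. -5.7 kcal/mol: by so much this step's barrier moves from B3LYP/def2-SVP, 29.0 kcal/mol, to B3LYP-D3(BJ)/def2-SVP, 23.3 kcal/mol. Over 123 steps of the class, computed alike, that change has a median of -4.9 kcal/mol; its middle eight tenths run from -6.3 kcal/mol to -3.9 kcal/mol: this step lies inside that span. Add the class's median to a barrier at B3LYP/def2-SVP: in eight of ten or more of these steps the sum lay within 1.4 kcal/mol of the barrier at B3LYP-D3(BJ)/def2-SVP; on a next step of the class allow for as much. For this step too the sum came within the allowance: 24.1 kcal/mol, 0.8 kcal/mol from its barrier at B3LYP-D3(BJ)/def2-SVP; without the median added the miss is 5.7 kcal/mol; this step is one of the 123 steps counted. This step's barrier is better taken from ωB97M-V/def2-TZVP, which on the same geometries gives 32.6 kcal/mol.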